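What does it take to split a hydrogen molecule over two carbon atoms that sit three bonds apart, and to open a three-membered ring in the same step?

The reactants are `C=C(C)C1(N)OC1O` and `[H][H]`; with labels, the whole step is `C[C:5](=[CH2:6])[C:1]1(N)O[CH:9]1O.[H][H]>>C[C:5]([CH3:6])=[C:1](N)O[CH2:9]O`. C1 and C9 are the two carbons of a three-membered ring whose third member is an oxygen. C1 carries an amino group and the propenyl carbon C5; C9 carries a hydroxyl group. C5 bears a methyl group and is drawn with a double bond to the methylene carbon C6. In the product `CC(C)=C(N)OCO` the ring is gone.

Which bonds must change? C9-Ha forms and C6-Hb forms. Ha-Hb breaks and C9-C1 breaks. C6-C5 drops to a single bond, and C1-C5 rises to a double bond. Counting round, Ha, Hb, C6, C5, C1 and C9 make a ring of six reacting atoms.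

What must be known next is the geometry of that ring at the saddle point. How close have the hydrogens come to their carbons, and do they still hold each other? The calculation gives C9-Ha at 1.70 Å and C6-Hb at 1.81 Å and Ha-Hb at 0.87 Å and C9-C1 at 1.98 Å at the transition state.

Lengths of unlike bonds are awkward to set side by side. A common scale is needed: the charges are IAO charges and the bond orders are of Wiberg's kind, in the IAO basis, at B3LYP-D3(BJ)/def2-SVP on the data set's geometries. On that scale, the bond order of Ha-Hb at the transition state, 0.66, is larger than that of C9-C1, 0.36. Which of the two breaking bonds has made the greater share of its change? The calculation finds that C9-C1 stands at 60% of its change in bond order at the transition state, while Ha-Hb stands at 34% of its change in bond order; at the transition state, C9-C1 is further along than Ha-Hb. What of the new bonds to hydrogen? Here the bond order of C9-Ha at the transition state, 0.27, and that of C6-Hb, 0.23, are about the same. Set against the ring bond, at the transition state, C9-C1 is further along than C9-Ha, and at the transition state, C6-Hb is less advanced than C9-C1. Has the propenyl unit responded? The calculation gives C6-C5 with a bond order of 1.49 at the transition state and C1-C5 with a bond order of 1.34.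

Which side does the saddle point look like? Over the whole set, the four forming and breaking bonds have made 37% of their change in bond order on average, and this is an early transition state. How evenly are the changes spread? The calculation gives a synchronicity of 0.79 at the transition state.

Does the hydrogen molecule come apart with charge piling up on one of its atoms? The calculation puts 0.00 e on Ha at the transition state and -0.02 e on Hb.

Only now the energies, and a convention has to be fixed for them: unless something else is named, an energy here is an electronic energy at B3LYP-D3/TZVP in the gas phase, and a barrier is counted from the separate reactants, each as the data set optimised it on its own. The energies are the RGD1 data set's own, at B3LYP-D3/TZVP; the set assigned the saddle point to this reaction with a trained classifier and reports no path followed from it at a DFT level; bond orders and charges are ours, at B3LYP-D3(BJ)/def2-SVP on the data set's geometries. How high is the climb? The calculation gives a 51.3 kcal/mol barrier in electronic energy at B3LYP-D3/TZVP in the gas phase (above the separate reactants, each as the data set optimised it on its own). How do the two sides compare? The calculation gives a reaction energy of -39.6 kcal/mol in electronic energy at B3LYP-D3/TZVP in the gas phase (between the molecules of the two sides, each as the data set optimised it on its own). And the way back? For the back reaction the calculation gives a reverse barrier of 90.9 kcal/mol in electronic energy at B3LYP-D3/TZVP in the gas phase (above the product as the data set optimised it on its own). A second calculation, at the more reliable ωB97M-V/def2-TZVP//B3LYP-D3(BJ)/def2-SVP and with each molecule at its lowest located minimum, gives this step a forward barrier of 58.7 kcal/mol.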